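The trifluoroacetyl member is drawn as `C/[N:5]=[N+:9](\C)[N-:1]C(=O)C(F)(F)F.Br[C:4]#[CH:8]>>C[N:5]1[N:9](C)[N:1](C(=O)C(F)(F)F)[CH:8]=[C:4]1Br`, and the 4-fluorophenyl member as `C/[N:5]=[N+:9](\C)[N-:1]c1ccc(F)cc1.Br[C:4]#[CH:8]>>C[N:5]1[N:9](C)[N:1](c2ccc(F)cc2)[CH:8]=[C:4]1Br`.

Read from left to right, both reactions drawn here are of one class: each is a 1,3-dipolar cycloaddition of an azimine to an alkyne.

Both reactions start from the same alkyne, bromoacetylene, whose C4 carries the bromine and whose C8 carries the hydrogen, with C4-C8 drawn as a triple bond. Both azimines also share one chain of three nitrogen atoms: N5 bears a methyl group and is double-bonded to N9, N9 bears the second methyl group and the formal positive charge, and N1, joined to N9 by a single bond, bears the formal negative charge. In each reaction two bonds form, N5-C4 and N1-C8, and no bond breaks as drawn. N5-N9 drops to a single bond, and C4-C8 becomes a double bond. The one group that is changed sits directly on N1, an atom that takes up a new bond. In the trifluoroacetyl member N1 is joined to a carbonyl carbon, which also carries a trifluoromethyl group. In the 4-fluorophenyl member N1 is joined to a benzene ring, with fluorine on the ring carbon opposite the point of attachment. Each product is a neutral five-membered ring of three nitrogen atoms and two carbon atoms, running N5, N9, N1, C8, C4. In it N5 and N9 keep their methyl groups, C4 its bromine and C8 its hydrogen, and N1 keeps the group of its member.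

Two barriers that lie 1.0 kcal/mol or less apart count as too close to call; either member's barrier starts from the separated molecules; every barrier below is computed at B3LYP-D3(BJ)/def2-SVP in the gas phase; the geometries come from B3LYP-D3(BJ)/def2-SVP for both kinds of energy, the harmonic frequencies from the same level; the free energies are for 298.15 K, each molecule taken as an ideal gas at 1 atm; at the saddle point the two molecules move as one: of two molecules' translation and rotation only one molecule's is left, and the free energy counts that loss where the electronic energy does not.

The barriers in electronic energy are 5.9 kcal/mol for the trifluoroacetyl member and 11.4 kcal/mol for the 4-fluorophenyl member: the trifluoroacetyl member has the lower one, by 5.5 kcal/mol.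

In free energy the barrier is 18.6 kcal/mol for the trifluoroacetyl member and 23.3 kcal/mol for the 4-fluorophenyl member; between the two lies a gap of 4.7 kcal/mol, the trifluoroacetyl member being the lower.

Between electronic energy and free energy the two barriers move by +12.7 kcal/mol (the trifluoroacetyl member) and +11.9 kcal/mol (the 4-fluorophenyl member); taken as the 4-fluorophenyl member's barrier less the trifluoroacetyl member's, the gap is +5.5 kcal/mol in electronic energy and +4.7 kcal/mol in free energy, a move of 0.8 kcal/mol.

For the 532 pairs counted in this class, which 359 reactions make up, a single barrier moves by a median of 13.1 kcal/mol, the gap of a pair by a median of 0.5 kcal/mol, signs left aside; eight of ten gaps keep within 1.0 kcal/mol; of the 355 pairs whose gap is called in electronic energy, the order is kept in free energy by 315, turned round by 1 and too close to call for 39; the count holds this pair too.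

With a further pair of the class in view, the estimate of the gap in free energy is the gap in electronic energy, to within 1.0 kcal/mol in eight cases of ten; against a gap's 0.5 kcal/mol, a barrier's own median move is 13.1 kcal/mol: twice as much or more; these numbers are on the change of the kind of energy alone, not on how true the harmonic treatment is.

Worked on this pair: a move of 0.8 kcal/mol, within the 1.0 kcal/mol that eight of ten keep; the pair's order holds: the trifluoroacetyl member has the lower barrier in electronic energy and in free energy.

How often such an estimate holds was counted on some computed cases of the class; for further cases it may hold less often.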